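What could the forecaster see? It had the drawn structures and the two bonds that change, and it had no energy and no distance. The step as drawn is `c1c2c(cc(oc2cc(c1)Sc1ccc[c:7](n1)[Cl:4])=O)C.C[S-:3]>>c1(cc(oc2c1ccc(c2)Sc1n[c:7]([S:3]C)ccc1)=O)C.[Cl-:4]`. Sulfur S3 of the methanethiolate bonds to C7, the ring carbon that bears Cl4, so C7-S3 forms and C7-Cl4 breaks. What happens here is an attack of an anion at a halogen-bearing aromatic carbon.

What has to be known for an estimate of the barrier? The forecaster reasoned that the ring nitrogen beside C7 could take up much of the negative charge as the sulfur added. It judged that chloride was a good leaving group, and it pictured bond making and bond breaking together in one transition state. The forecaster thought the methanethiolate a soft nucleophile and mistook it for a relatively weak one, though it is in fact strong. The forecaster argued that the reactant pair would have to give up the attractive contacts between its members, and that the ring would pay a price of its own. Those costs should decide the height of the barrier. For the lengths, the forecaster expected C7-Cl4 to be stretched at the saddle point and C7-S3 to stay long, in a roughly central structure.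

Where do the numbers that test all this come from? The structures and energies were obtained with OrbMol v2, which is a neural network potential. To be exact about the convention, the scale is gas-phase electronic energy, from the partners' complex, unless said otherwise.

How high is the climb? The computation yields a barrier that comes to 11.4 kcal/mol. The blind guess of 16.0 kcal/mol for the barrier lies 4.6 kcal/mol over the calculated value. And what is the balance of the whole step? The computed value is a reaction energy of -40.4 kcal/mol from start to end of the path, the products lying together as one complex. The path started from a single starting conformer.

Next come charges and bonds, and their definitions need stating: bond orders (Wiberg) and charges were taken from GFN2-xTB. Where does charge stand between the two reacting species? The substrate has taken up charge at the transition state, and the methanethiolate has given up charge at the transition state.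

What is the yardstick for the new bond? It is a C7-S3 distance of 1.76 Å at the product end. How does the saddle point compare? The optimised structure shows C7-S3 of length 2.51 Å at the saddle point. The forecast of 2.20 Å for C7-S3 is 0.31 Å shorter than the calculated value. How much bonding does that distance carry? The answer is C7-S3 with a bond order of 0.29.

The remaining question concerns the bond that breaks. Its bonding is given by C7-Cl4 with a bond order of 0.92. And its length? Here the figures are a C7-Cl4 distance of 1.75 Å at the path's reactant end and a C7-Cl4 distance of 1.78 Å at the saddle. The forecast of 2.15 Å for C7-Cl4 is 0.37 Å longer than the calculated value. The potential mimics ωB97M-V in def2-TZVPD. A shift fitted to DFT on like steps lowered the energy of the saddle point by three tenths of a kcal/mol.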